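Student: What is made from what in `C1CC1[C:6]#[N+:9][O-:3].COC[C:7]#[CH:2]>>COC[c:7]1[c:6](C2CC2)[n:9][o:3][cH:2]1`, and which atoms are bonded to which on the product side?

Tutor: Start with the groups at the reacting atoms. In the left-hand molecule, C6 carries a cyclopropyl ring and is triply bonded to N9. N9 holds O3, which has no further partner; N9 is drawn with a positive formal charge and O3 with a negative one. In the second molecule, C7 and C2 share a triple bond. C7 carries a methoxymethyl group and C2 carries one hydrogen, at the open end of the chain.

As drawn, from left to right, this step is a 1,3-dipolar cycloaddition of a nitrile oxide to an alkyne.

The right-hand side is one neutral molecule with a ring of five atoms, running C7, C6, N9, O3, C2. Two new bonds close that ring: C6-C7 joins the carbon bearing the cyclopropyl ring to the carbon bearing the methoxymethyl group, and O3-C2 joins the oxygen to the carbon bearing the hydrogen. The two triple bonds of the left side are gone, and each of those atom pairs now shares a ring bond. The formal charges on N9 and O3 are absent from the product. The cyclopropyl ring and the methoxymethyl group stand on neighbouring ring atoms.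

By reaction energy is meant the difference between the separate, relaxed molecules of the two sides; the energies are electronic, in the gas phase; the geometries come from B3LYP-D3(BJ)/def2-SVP and stay the same at both levels. At B3LYP-D3(BJ)/def2-SVP this step's reaction energy is -83.5 kcal/mol; at B3LYP-D3(BJ)/def2-TZVP it is -76.2 kcal/mol; the shift is +7.3 kcal/mol. For this class (231 counted steps), the median shift is +6.5 kcal/mol and eight of ten fall between +5.4 kcal/mol and +7.7 kcal/mol; among those counted, this step lies inside that span. For a further step of this class, add 6.5 kcal/mol to the value at B3LYP-D3(BJ)/def2-SVP, and the result estimates its reaction energy at B3LYP-D3(BJ)/def2-TZVP, give or take 1.2 kcal/mol, that span's farthest reach from its median; such a margin covers the move from one level to the other and says nothing of the error left at the second. For this step the rule yields -83.5 kcal/mol plus 6.5 kcal/mol, that is -77.0 kcal/mol; the calculation at B3LYP-D3(BJ)/def2-TZVP has -76.2 kcal/mol, 0.8 kcal/mol away, inside the margin.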